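`C[N-:7][N+:1]#[C:3]C(F)(F)F.N#CC[N:8]=[CH2:4]`

Question: what happens at the labelled atoms of this step, and what does the calculation make of its two sides?

A trifluoromethyl group sits on C3, a methyl group on N7, a cyanomethyl group on N8 and two hydrogens on C4 in the step as drawn: `C[N-:7][N+:1]#[C:3]C(F)(F)F.N#CC[N:8]=[CH2:4]>>C[N:7]1[N:1]=[C:3](C(F)(F)F)[N:8](CC#N)[CH2:4]1`. As drawn, from left to right, this step is a 1,3-dipolar cycloaddition of a nitrile imine to an imine. The left side holds two separate molecules. One of them, `C[N-:7][N+:1]#[C:3]C(F)(F)F`, is an open chain with a formal negative charge on N7, a formal positive charge on N1 and a triple bond between N1 and C3. The other, `[CH2:4]=[N:8]CC#N`, has a double bond between N8 and C4, and C4 is its methylene end. The right side holds one molecule, `C[N:7]1[CH2:4][N:8](CC#N)[C:3](C(F)(F)F)=[N:1]1`, a five-membered ring of three nitrogen atoms and two carbon atoms. Two bonds are new on the product side. C3-N8 joins the carbon that bears the trifluoromethyl group to the nitrogen that bears the cyanomethyl group. N7-C4 joins the nitrogen that bears the methyl group to the methylene carbon. N7 and N1 carry no formal charge on the product side. No bond between labelled atoms is gone outright. C3-N1 drops to a double bond, and N8-C4 drops to a single bond.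

A reaction energy here is the product side's energy less the reactant side's, taken between the separate, relaxed molecules of the two sides; geometries, harmonic frequencies and energies are all computed at B3LYP-D3(BJ)/def2-SVP in the gas phase; throughout this class two molecules become one. A correction of +5.0 kcal/mol leads from this step's reaction energy of -64.4 kcal/mol in electronic energy to -59.4 kcal/mol with zero-point energy. Every vibration keeps some energy even at absolute zero, its zero-point energy; one molecule made from two has more vibrations than the two had together. Leaving the class aside and counting all 22,029 computed steps in which two molecules become one, none larger than 28 non-hydrogen atoms, the median correction is +4.5 kcal/mol, four in five from +3.4 kcal/mol to +5.6 kcal/mol; where no class is known, add 4.5 kcal/mol to the electronic reaction energy and keep a margin of 1.1 kcal/mol. That count is mostly of cycloadditions, though, and a whole class of any kind can lie outside its margin. Set apart as this class, 49 counted steps show a median correction of +5.3 kcal/mol, with +4.6 kcal/mol to +6.3 kcal/mol for four in five; this step's own correction lies inside that range. With the class known, add 5.3 kcal/mol to a further step's electronic reaction energy to get the one with zero-point energy, with a margin of 1.0 kcal/mol, as far as that range reaches from the median; a margin here is on the correction alone, not on the reaction energy's own accuracy. Worked on this step, the rule by the count of molecules gives -59.9 kcal/mol; computed: -59.4 kcal/mol; 0.5 kcal/mol apart, inside the count's margin of 1.1 kcal/mol. The class's rule yields -64.4 kcal/mol plus 5.3 kcal/mol, that is -59.1 kcal/mol, and leaves 0.3 kcal/mol to the computed -59.4 kcal/mol: inside the class's margin of 1.0 kcal/mol; of the two the class's rule lands nearer.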